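The methyl member: `C/[CH:4]=[N+:1](/C)[O-:7].CCC[C:8]#[N:5]>>CCC[C:8]1=[N:5][C@@H:4](C)[N:1](C)[O:7]1`

The vinyl member: `C=C/[CH:4]=[N+:1](/C)[O-:7].CCC[C:8]#[N:5]>>C=C[C@@H:4]1[N:1](C)[O:7][C:8](CCC)=[N:5]1`

One class holds both reactions shown: taken from left to right as drawn, either one is a 1,3-dipolar cycloaddition of a nitrone to a cyano group.

Both reactions share one partner, butanenitrile, whose cyano group joins C8 to N5 by a triple bond. On the left-hand side of the methyl member and of the vinyl member, that molecule stands beside a nitrone: C4 is double-bonded to N1, and N1 also bears O7, with a formal plus charge on N1 and a formal minus charge on O7. On the right-hand side of each stands a single molecule with a ring of five atoms, in the sequence C4, N1, O7, C8, N5, and it carries no formal charges. Two bonds are new there: C4-N5 forms and O7-C8 forms. No pair of atoms bonded on the left is parted on the right, but C4-N1 drops to a single bond and N5-C8 drops to a double bond. The one group that is changed stands directly on C4, an atom whose bonds change: a methyl group in the methyl member, a vinyl group in the vinyl member. It stays on C4 on the right-hand side, where C4 is the ring atom between N1 and N5. In the vinyl member, the group's carbon-carbon double bond begins on the carbon next to C4.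

At neither level is a structure relaxed again: reactants and products stand as optimised at B3LYP-D3(BJ)/def2-SVP; only the level changes; the reaction energies stay electronic and in the gas phase; lower means further towards the negative; at 1.0 kcal/mol or less apart, two reaction energies are too close to call; right-hand side less left-hand side, taken between the separate, relaxed molecules of the two sides: that is either member's reaction energy.

At B3LYP/def2-SVP the reaction energy of the methyl member is -20.3 kcal/mol and that of the vinyl member -13.1 kcal/mol: the methyl member is lower in reaction energy by 7.2 kcal/mol.

The reaction energies at B3LYP-D3(BJ)/def2-SVP are -26.0 kcal/mol (the methyl member) and -19.7 kcal/mol (the vinyl member): a difference of 6.3 kcal/mol, and the methyl member lies lower.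

The difference, the vinyl member's reaction energy less the methyl member's, is itself a reaction energy: that of a formal exchange, the vinyl member's reaction run forwards and the methyl member's run backwards.

Between B3LYP/def2-SVP and B3LYP-D3(BJ)/def2-SVP the shifts in reaction energy are -5.7 kcal/mol for the methyl member, -6.6 kcal/mol for the vinyl member; the difference was +7.2 kcal/mol and becomes +6.3 kcal/mol: a change of 0.9 kcal/mol.

For this class the count runs over 48 pairs, which draw on 43 reactions: 0.5 kcal/mol is the median size of a difference's change, 5.7 kcal/mol that of a reaction energy's shift; in eight pairs out of ten the change is 0.9 kcal/mol or less; a lower member is named at B3LYP/def2-SVP in 30 pairs; at B3LYP-D3(BJ)/def2-SVP that member stays lower in 25, gives way in none, and the call is too close in 5; this pair is part of that count.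

Given a further pair from this class, no correction is applied: the difference at B3LYP/def2-SVP is taken over at B3LYP-D3(BJ)/def2-SVP, and eight times out of ten that misses by 0.9 kcal/mol or less; of the 30 ranked pairs the ranking survives in 25; one reaction energy alone shifts by 5.7 kcal/mol in the median, at least double the 0.5 kcal/mol of a difference; the 0.9 kcal/mol reflects how the differences scatter, not how accurate either level is.

The rule, applied to this pair, misses by 0.9 kcal/mol, within the 0.9 kcal/mol allowed; at B3LYP/def2-SVP as at B3LYP-D3(BJ)/def2-SVP, the lower reaction energy belongs to the methyl member.

How often such an estimate holds was counted on some computed cases of the class; for further cases it may hold less often.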